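What can be read off before any calculation enters? Take the drawing: `O=C1CC/[N+:2](=[CH:7]\C2CC2)[N-:8]1.[CH2:1]=[O:6]>>O=C1CC[N:2]2[C@H:7](C3CC3)[CH2:1][O:6][N:8]12`. Partner A is `O=C1CC/[N+:2](=[CH:7]\C2CC2)[N-:8]1`, which bears N2, C7 and N8, and partner B is `[CH2:1]=[O:6]`, which bears C1 and O6. C7 carries a cyclopropyl group and one hydrogen, and it is double-bonded to N2, which bears the formal positive charge. N8 bears the formal negative charge and is bonded both to N2 and to the carbon of the ring carbonyl group. A chain of two methylene groups links that carbonyl carbon to N2 and closes the ring. C1 carries two hydrogens, and O6 carries nothing beyond its double bond to C1.

As drawn, from left to right, this step is a 1,3-dipolar cycloaddition of an azomethine imine to a carbonyl group. This way round is one of two ways in which these two partners could add; calculation alone does not settle which way such partners take in an experiment.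

What has to change? C7-C1 forms and N8-O6 forms. C7-N2 drops to a single bond, and C1-O6 drops to a single bond. N2, C7, C1, O6 and N8 then make up a new ring. The drawing leaves everything else open, and each open point needs its own answer. Bond orders are Wiberg bond orders in the IAO basis and charges are IAO charges, at B3LYP-D3(BJ)/def2-SVP.

Does the path pass through separate stages, or through one? Along the path the bonds change in one stage. How long are the two new contacts at the saddle point? The optimised structure has lengths of 1.77 Å for C7-C1 and 2.17 Å for N8-O6 at the transition state. For comparison, the path ends with C7-C1 at 1.57 Å at the product end of the path and N8-O6 at 1.56 Å.

Lengths of two different kinds of bond say little about progress, so what do the bond orders say? C7-C1 stands at 70% of its change in bond order at the transition state, and N8-O6 stands at 34% of its change in bond order. Along the path N8-O6 lags behind C7-C1. And what of the two bonds that were drawn double? The saddle point holds C7-N2 with a bond order of 1.12 at the transition state and C1-O6 with a bond order of 1.37. Where between the two ends of the path does this point lie? On average the two forming bonds stand at 52% of their change in bond order, and this is a central transition state.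

Which partner gives electrons as the new bonds take shape? Among the frontier orbitals, the gap from the HOMO of partner A to the LUMO of partner B at B3LYP-D3(BJ)/def2-SVP, 4.4 eV, is smaller than the gap from the HOMO of partner B to the LUMO of partner A at B3LYP-D3(BJ)/def2-SVP, 6.0 eV. The charges give a direct answer: partner A has given up 0.31 e of charge at the transition state. On N8, the path runs from -0.36 e on N8 at the reactant end of the path to -0.17 e on N8 at the transition state.

Only now comes the question of cost: how high is the climb? What follows is electronic energy at ωB97M-V/def2-TZVP on geometries from B3LYP-D3(BJ)/def2-SVP in the gas phase, with each barrier counted from the separated molecules, wherever nothing else is named. The calculation gives a barrier that comes to 15.9 kcal/mol in electronic energy above the separated molecules at ωB97M-V/def2-TZVP//B3LYP-D3(BJ)/def2-SVP in the gas phase. And where does the step end? It closes with a 3.9 kcal/mol reaction energy in electronic energy between the separate, relaxed molecules of the two sides at ωB97M-V/def2-TZVP//B3LYP-D3(BJ)/def2-SVP in the gas phase.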